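Reading `Clc1ccc(/[CH:7]=[S+:5]/[O-:2])cc1` as drawn: C7 carries one hydrogen and a para-chlorophenyl ring and is double-bonded to S5, and S5 carries O2, with the formal plus charge on S5 and the formal minus charge on O2. Across the C7-S5 double bond the chlorophenyl ring stands trans to O2, and the hydrogen on C7 stands cis to it.

The partner is `C[C:6]#[C:8]C=O`, an alkyne: C6 and C8 are the two ends of the triple bond, C6 carries a methyl group, and C8 carries an aldehyde group. Neither alkyne carbon bears a hydrogen. The aldehyde carbon is attached directly to C8, and its oxygen stays out of the bond changes as drawn.

The whole step as drawn is `Clc1ccc(/[CH:7]=[S+:5]/[O-:2])cc1.C[C:6]#[C:8]C=O>>C[C:6]1=[C:8](C=O)[O:2][S:5][C@@H:7]1c1ccc(Cl)cc1`.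

Two bonds form in this one step: C7-C6 forms between the hydrogen-bearing carbon and the methyl-bearing alkyne carbon, and O2-C8 forms between the oxygen and the aldehyde-bearing alkyne carbon. C7-S5 drops to a single bond, and C6-C8 drops to a double bond. Every atom of both molecules stays in the product.

That product is `C[C:6]1=[C:8](C=O)[O:2][S:5][C@@H:7]1c1ccc(Cl)cc1`, a five-membered ring that runs C6, C8, O2, S5, C7 and back to C6. The methyl group stays on C6 and the aldehyde group stays on C8, so both now sit on the ring's carbon-carbon double bond, and C8 also bears O2. C7 keeps its hydrogen and its chlorophenyl ring and is a stereocentre as drawn. S5 lies between O2 and C7, and the formal charges are gone.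

39 reactions that we have computed ourselves make up a card of this reaction's class: each, as drawn, a 1,3-dipolar cycloaddition of a sulfine (a thiocarbonyl oxide) to an alkyne, each with a path that joins its two ends; all of them pair a thiocarbonyl S-oxide with a disubstituted alkyne, and vary in the group trans to the oxygen on the thiocarbonyl S-oxide's hydrogen-bearing carbon and in the group on the triple bond across from the methyl group; of this reaction the same holds, and the card was counted without it. At ωB97M-V/def2-TZVP//B3LYP-D3(BJ)/def2-SVP in the gas phase, all energies are electronic; a barrier counts from the separated molecules. The card's median barrier, 21.2 kcal/mol, serves as the estimate for this reaction; eight of ten of the card's barriers lie between 17.9 kcal/mol and 24.1 kcal/mol. The card's test on itself: each member is left out in turn and given the median of the others; the mean absolute error is 2.0 kcal/mol, and 49% of the estimates lie within two kcal/mol. For this reaction the calculation gives a barrier of 18.0 kcal/mol. Against the card's middle eight tenths this barrier lies at the span's lower edge. The estimate missed by 3.2 kcal/mol, too high; that is larger than the card's mean error of 2.0 kcal/mol. At the saddle point, for C7-C6 eight of ten of the card's reactions have 2.16 Å to 2.31 Å; their median, the estimate, is 2.28 Å, and the calculation gives 2.15 Å, 0.13 Å from it; for O2-C8 eight of ten of the card's reactions have 2.09 Å to 2.28 Å; their median, the estimate, is 2.20 Å, and the calculation gives 2.18 Å, 0.02 Å from it. To within 0.03 Å the calculation has the two forming bonds equally long, whereas the estimate makes C7-C6 the longer. The saddle point is early, judged by how far the bond changes have come.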